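Which groups sit on or next to the reacting atoms? In the methylthio member, drawn as `CS[C@H]1C[C@H:2]2[CH:9]=[N:8][C@:7]1(C)[N:4]=[N:6]2>>CS[C@H]1C[CH:2]=[CH:9][N:8]=[C:7]1C.[N:6]#[N:4]`, C7 bears a methyl group and C2 a hydrogen. The methylthio group stands on neither of them: it sits on the ring carbon bonded to C7. The hydrogen member, `C[C@@:7]12CC[C@@H:2]([CH:9]=[N:8]1)[N:6]=[N:4]2`, has a hydrogen on that same carbon and is otherwise alike. Two bonds break in both, C7-N4 and N6-C2, and N4 and N6 leave as dinitrogen. What remains is a six-membered ring, `CS[C@H]1C[CH:2]=[CH:9][N:8]=[C:7]1C` in the methylthio member. The group neighbours C7, whose bond to N4 breaks.

What should such a neighbour do to the barrier? The forecaster reasoned that the sulfur group would be a mild inductive acceptor and would slightly disfavour positive character at C7 during the lengthening of C7-N4. It also expected the polarizable carbon-sulfur bond to feed electron density into the stretching bond. The forecaster thought the group would raise the energy of the reactant, and that part of this would be released on the way to the transition state. The forecaster concluded that these two influences would outweigh the penalty, and that the methylthio member would have the lower barrier. The forecaster reasoned that a group next to the reacting centre would have a limited effect, and it guessed a figure for the gap.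

Energies are given in electronic energy at ωB97M-V/def2-TZVP//B3LYP-D3(BJ)/def2-SVP in the gas phase, unless something else is named, and a barrier is counted from the reactant at its lowest located minimum. On the direction, the blind forecast that the methylthio member would have the lower barrier holds: the barrier in electronic energy above the reactant at its lowest located minimum at ωB97M-V/def2-TZVP//B3LYP-D3(BJ)/def2-SVP in the gas phase for the hydrogen member, 10.8 kcal/mol, is higher than that for the methylthio member, 9.4 kcal/mol. The blind forecast of 1.5 kcal/mol for the gap by which the methylthio member would lie below the other, both barriers taken in electronic energy above the reactant at its lowest located minimum at ωB97M-V/def2-TZVP//B3LYP-D3(BJ)/def2-SVP in the gas phase, came out 0.1 kcal/mol too large, which counts as a hit. Between the two members, the barrier in electronic energy above the reactant at its lowest located minimum at ωB97M-V/def2-TZVP//B3LYP-D3(BJ)/def2-SVP in the gas phase of the methylthio member lies 1.4 kcal/mol below that of the hydrogen member.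

What has to be known now is the state of the two breaking bonds, C7-N4 beside the group and then N6-C2. Bond orders are Wiberg bond orders in the IAO basis, at B3LYP-D3(BJ)/def2-SVP. The two members are about the same in the C7-N4 distance, the N6-C2 distance, the share of its change in bond order that C7-N4 has made and the share of its change in bond order that N6-C2 has made, all at the transition state. What are the distances themselves? C7-N4 at the transition state of the methylthio member, 1.81 Å, and N6-C2, 1.81 Å, are about the same. C7-N4 at the transition state of the hydrogen member, 1.81 Å, and N6-C2, 1.84 Å, are about the same. Does one bond outrun the other inside a member? At the transition state of the methylthio member, C7-N4 and N6-C2 are about equally far along, and at the transition state of the hydrogen member, N6-C2 and C7-N4 are about equally far along. Where on the path does this saddle point stand? The transition state is early in both members.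

And where does the step end, once dinitrogen has left? The reaction energy in electronic energy between the separate, relaxed molecules of the two sides at ωB97M-V/def2-TZVP//B3LYP-D3(BJ)/def2-SVP in the gas phase for the hydrogen member, -34.3 kcal/mol, is higher than that for the methylthio member, -36.2 kcal/mol. What do the two barriers come to at the level used for the geometries? The barrier in electronic energy above the reactant at its lowest located minimum at B3LYP-D3(BJ)/def2-SVP in the gas phase for the hydrogen member, 7.1 kcal/mol, is higher than that for the methylthio member, 6.0 kcal/mol.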